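On the board we have `C=C/[CH:7]=[C:9](CC(=O)OC)\[CH:8]=[CH:1]/[CH3:5]>>C=C[CH2:7]/[C:9](CC(=O)OC)=[CH:8]\[CH:1]=[CH2:5]`. C5 is a methyl group on C1, and C1 is double-bonded to C8. C8 is joined to C9, which carries the ester-bearing methylene and is double-bonded to C7, and C7 carries a vinyl group.

The step drawn here, read from left to right, is a [1,5]-sigmatropic hydrogen shift.

H5 leaves C5 and lands on C7: the H5-C5 bond breaks and the H5-C7 bond forms. Along the chain, C5-C1 and C8-C9 rise to double bonds, while C1-C8 and C9-C7 drop to single bonds.

How high should this climb be, judging from the structures alone? The forecaster reasoned that the shift would be demanding because a carbon-hydrogen bond would have to be partly broken while the pi system reorganized. The forecaster argued that the vinyl group and the ester-bearing methylene would spread developing electron density over a longer chain, but was mistaken about the methylene, which is saturated and cannot extend the conjugation. On the forecaster's argument, that spreading should lower the barrier somewhat, but reaching the required arrangement should cost something too.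

And where should the step end? The forecaster pictured one continuous pi system in the reactant. It reasoned that the product would lose one conjugative link. It argued that an internal double bond would give way to a terminal one. Each change should cost energy, so the step should end uphill.

Now we turn to the calculation. The setting, unless another is named: electronic energy, ωB97M-V/def2-TZVP//B3LYP-D3(BJ)/def2-SVP, the gas phase, with a barrier measured from the reactant at its lowest located minimum.

For the saddle point, the calculation gives a barrier of 41.2 kcal/mol above the reactant at its lowest located minimum, in electronic energy at ωB97M-V/def2-TZVP//B3LYP-D3(BJ)/def2-SVP in the gas phase.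

The blind forecast of 36.0 kcal/mol for the barrier in electronic energy above the reactant at its lowest located minimum at ωB97M-V/def2-TZVP//B3LYP-D3(BJ)/def2-SVP in the gas phase was 5.2 kcal/mol too low.

We now walk through the kinds of energy. With zero-point energy included, we have a barrier of 38.0 kcal/mol above the reactant at its lowest located minimum, in electronic energy with zero-point energy at ωB97M-V/def2-TZVP//B3LYP-D3(BJ)/def2-SVP in the gas phase.

The enthalpy of activation is the heat content of the saddle point minus that of the reactant, with zero-point and thermal energy included.

For this quantity we write down a barrier of 37.4 kcal/mol above the reactant at its lowest located minimum, in enthalpy at ωB97M-V/def2-TZVP//B3LYP-D3(BJ)/def2-SVP in the gas phase.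

The harmonic treatment of free energy gives a barrier of 38.9 kcal/mol above the reactant at its lowest located minimum, in free energy (harmonic, 1 atm) at ωB97M-V/def2-TZVP//B3LYP-D3(BJ)/def2-SVP in the gas phase.

Treating the low modes after Grimme, we find a barrier of 38.9 kcal/mol above the reactant at its lowest located minimum, in free energy (low modes after Grimme, 1 atm) at ωB97M-V/def2-TZVP//B3LYP-D3(BJ)/def2-SVP in the gas phase.

The standard state comes next, and the harmonic treatment gives a barrier of 38.9 kcal/mol above the reactant at its lowest located minimum, in free energy (harmonic, 1 M) at ωB97M-V/def2-TZVP//B3LYP-D3(BJ)/def2-SVP in the gas phase.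

With the low modes after Grimme, we have a barrier of 38.9 kcal/mol above the reactant at its lowest located minimum, in free energy (low modes after Grimme, 1 M) at ωB97M-V/def2-TZVP//B3LYP-D3(BJ)/def2-SVP in the gas phase.

Now we keep the geometries and change the level. Level after level on the same structures (the saddle point and the minima on both sides, from B3LYP-D3(BJ)/def2-SVP), the barrier in electronic energy above the reactant at its lowest located minimum in the gas phase reads 37.5 kcal/mol at B3LYP-D3(BJ)/def2-SVP, 41.6 kcal/mol at M06-2X/def2-TZVP, 40.8 kcal/mol at ωB97X-D/6-311+G(d,p), 39.4 kcal/mol at ωB97X-D/def2-SVP and 41.2 kcal/mol at ωB97M-V/def2-TZVP.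

Against the geometry's own level, in electronic energy in the gas phase, the change from B3LYP-D3(BJ)/def2-SVP to ωB97X-D/def2-SVP//B3LYP-D3(BJ)/def2-SVP raises the barrier, counted from the reactant at its lowest located minimum, by 1.9 kcal/mol.

Next, in electronic energy in the gas phase, the change from B3LYP-D3(BJ)/def2-SVP to ωB97X-D/6-311+G(d,p)//B3LYP-D3(BJ)/def2-SVP raises the barrier, counted from the reactant at its lowest located minimum, by 3.3 kcal/mol.

Then, in electronic energy in the gas phase, the change from B3LYP-D3(BJ)/def2-SVP to M06-2X/def2-TZVP//B3LYP-D3(BJ)/def2-SVP raises the barrier, counted from the reactant at its lowest located minimum, by 4.1 kcal/mol.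

That brings us to where the step leads.

The path ends with a reaction energy of -0.4 kcal/mol between the minima at the two ends of the path, in electronic energy at ωB97M-V/def2-TZVP//B3LYP-D3(BJ)/def2-SVP in the gas phase.

The geometry's own level gives a reaction energy of 1.2 kcal/mol between the minima at the two ends of the path, in electronic energy at B3LYP-D3(BJ)/def2-SVP in the gas phase.

The calculation also has a reaction energy of 2.8 kcal/mol between the reactant and the product, each at its lowest located minimum, in electronic energy at ωB97M-V/def2-TZVP//B3LYP-D3(BJ)/def2-SVP in the gas phase.

The blind forecast of 6.0 kcal/mol for the reaction energy in electronic energy between the reactant and the product, each at its lowest located minimum at ωB97M-V/def2-TZVP//B3LYP-D3(BJ)/def2-SVP in the gas phase was 3.2 kcal/mol too high.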